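Same on both sides of this step: every bond, every stereocentre, the whole drawing, with nothing formed and nothing broken. Here it is: `C[C@@H]1O[C@H]([O:5][C@@H:2]2[C@@H:7]([CH3:9])[O:1][C@@H:3]([OH:10])[CH2:6][CH2:11]2)C[C@@](C)(N)[C@H]1O[C@H]1CC[C@H](OC(c2cc(Cl)c[nH]2)=[O:8])[C@@H](C)O1`. The moving part is the ring C2-C7-O1-C3-C6-C11, with O1 as its ring oxygen and C6-C11 as its plain methylene stretch. What happens here is a tetrahydropyran ring moving out of its chair. Two labels to keep in mind for later: H10 is the hydrogen on O10, and O8 is the carbonyl oxygen of the chloropyrrole ester, out at the far end of the molecule on another sugar ring. A neural network potential named OrbMol v2 provided coordinates and energies. O5 on C2 is equatorial, C9 on C7 is equatorial and O10 on C3 is equatorial in the starting chair.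

The forecaster saw a comfortable start free of crowding and took the barrier to be mostly the intrinsic cost of forcing the ring through a partly eclipsed geometry. Starting from a plain carbocycle, the forecaster reasoned that ring oxygen O1 removed some hydrogen eclipsing and that the unhindered C6-C11 stretch flattened easily, both trimming the cost. Against that, the forecaster held that squeezing the torsion about C2-C7 pushed O5 and C9 toward eclipsing each other (a mistake: flattening the ring there turns this trans pair apart, each toward eclipsing a hydrogen) and forced the large sugar on O5 to swing along, which added a little. C3 moving toward a pseudoaxial orientation let O10 recover some oxygen donation, a small reduction near the top, while any weak link from O10 to O1 was taken to persist unchanged. The chloropyrrole ester and the amine were written off as spectators, though the neighbouring ring might relax and offset part of the cost. These effects seemed to cancel, so the forecaster committed to a value at the intrinsic one.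

Now the calculation. Barriers count from the starting form, as gas-phase electronic energy, except where stated. The path passes through a saddle point 5.4 kcal/mol above the start in electronic energy. One initial conformer lies behind the barrier. For the barrier in electronic energy the forecast stood at 10.5 kcal/mol, 5.1 kcal/mol too high. The same step also carries a barrier of 6.0 kcal/mol in free energy at 298 K, low modes after Grimme. The end minus the start is 0.6 kcal/mol in electronic energy, too little to call one the lower. The free energy of the step at 298 K comes to 1.6 kcal/mol. The potential was trained to match ωB97M-V/def2-TZVPD. From the chair the ring goes over to a twist-boat. In the chair the ring's puckering amplitude is 0.57 Å, at the transition state 0.55 Å, in the twist-boat 0.70 Å. H10···O8 comes to 2.1 Å at the saddle point, against 4.7 Å in the chair and 1.9 Å in the twist-boat. Worth a second look at which atoms that distance joins: the hydroxyl on the moving ring and the carbonyl of the far ester, the very group the forecast set aside as a spectator. C3-O10 turns as well on the way. This is the first leg of a ring inversion; the way on to the other chair was not computed.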